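`c1(C2CCCCC2)nc2[cH:3][c:6]([NH:7][C:1](=[O:2])[CH2:5]Cc3ccccc3)c(cc2[nH]1)N1CCCC1`

How high is the barrier to turning this amide about C1-N7? The structure in question is `c1(C2CCCCC2)nc2[cH:3][c:6]([NH:7][C:1](=[O:2])[CH2:5]Cc3ccccc3)c(cc2[nH]1)N1CCCC1`. OrbMol v2 (a neural network potential) supplied the energies and structures. A phenyl group reaches the carbonyl carbon C1 through a chain that includes C5, and C1 also bears O2. N7 links C1 to H7 and to C6, a carbon of the benzene ring of a benzimidazole; the neighbouring ring carbon carries a pyrrolidine joined through its nitrogen, and the imidazole ring carries a cyclohexyl group. The motion is a rotation about the bond from carbon to nitrogen of an N-aryl amide.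

The forecaster began from the start form, the usual arrangement for a secondary amide, in which the amide plane could lie nearly flat against the ring, the hydrogen on C3 made a weak contact with O2, and H7 pointed toward the pyrrolidine nitrogen in a modest internal hydrogen bond. Turning about C1-N7 was taken to break the overlap between the N7 lone pair and the carbonyl, and the forecaster counted that loss as the main cost. An aryl group on nitrogen competed for that lone pair and argued for a lower barrier than in a simple alkyl amide, but the forecaster judged this electron-rich ring, turned somewhat by its neighbouring pyrrolidine, a poor competitor. Partial loss of the hydrogen bond at the saddle was added as a little extra cost. The forecaster pictured the end form with the ring forced out of the amide plane beside C5 and the contact to O2 gone, offset only in part by a surviving hydrogen bond and by crowding already present at the start, and placed it above the start. At the saddle, C1-N7 was thought to lose its partial double-bond character and stretch.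

The zero is the starting minimum, with gas-phase electronic energy. The path takes a climb of 15.9 kcal/mol to the saddle point. The path was followed from one starting conformer. The guess of 17.0 kcal/mol for the barrier turned out 1.1 kcal/mol too high. The second minimum sits 1.4 kcal/mol above the first. The guess for end minus start, 3.5 kcal/mol, proved 2.1 kcal/mol too high. The path also holds a barrier of 14.5 kcal/mol for the way back. C6 and H7 trade places: C6 is on the side of O2 at the outset, H7 at the finish. At the top the torsion O2-C1-N7-H7 comes to 62°; it is about 180° at the outset and about -10° at the finish. The torsion angle O2-C1-N7-C6 reads -61° at the top, against about 0° at the outset and about -170° at the finish. At the top both groups on N7 lean toward O2, one on each face of the carbonyl plane. C1-N7 goes from 1.36 Å at the outset to 1.45 Å at the top and to 1.37 Å at the finish. For the axis at the transition state the forecast was 1.44 Å, 0.01 Å too short. C1-O2 is 1.22 Å at the outset, 1.20 Å at the top and 1.22 Å at the finish. C1-C5 runs from 1.52 Å at the outset to 1.50 Å at the top and to 1.51 Å at the finish. The group joined through C1-C5 turns as well. N7-C6 turns as well on the way. The departure from flat about N7-C6 reads about 60° at the top, against about 15° at the outset and about 65° at the finish. The potential imitates ωB97M-V in def2-TZVPD. At the top the angle sum at N7 comes to about 335°; it is 360° at the outset and 356° at the finish. Just one of the two ways over the top was computed.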